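`CO/[C:4](C)=[N:8]/[CH:3]=[CH:2]/C`

I start with the ring in which the bonds change. At the saddle point the reacting atoms form a ring of four atoms: C2, C3, N8 and C4. I write the step out in full, `CO/[C:4](C)=[N:8]/[CH:3]=[CH:2]/C>>CO[C:4]1(C)[N:8]=[CH:3][CH:2]1C`.

I read the reactant `CO/[C:4](C)=[N:8]/[CH:3]=[CH:2]/C` as a chain. C2 is doubly bonded to C3. C3 is singly bonded to N8. N8 is doubly bonded to C4. C4 carries a methoxy group and a methyl group. C2 carries a methyl group. The two ends of the chain are C2 and C4.

Now the product `CO[C:4]1(C)[N:8]=[CH:3][CH:2]1C`. The chain ends are joined. C4-C2 forms. That is the one new bond. The rest is a reshuffle inside the chain. C3-C2 drops to a single bond. C3-N8 rises to a double bond. C4-N8 drops to a single bond. I count four changing bonds on four atoms, and I move on.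

Next I need energies, and I fix the convention at this point: unless something else is named, an energy here is an electronic energy at B3LYP-D3(BJ)/def2-SVP in the gas phase, and a barrier is counted from the minimum at the reactant end of the path. The geometries of the saddle point and of the minima on both sides were optimised there. Every other level is a single point on those geometries.

My questions are plain. How high is the climb at the geometry's own level? How much does the number move when I change the level? What does the reaction energy do alongside it?

For the geometry's own level the calculation gives a 42.6 kcal/mol barrier in electronic energy above the minimum at the reactant end of the path at B3LYP-D3(BJ)/def2-SVP in the gas phase. Across the step it gives a reaction energy of 21.4 kcal/mol in electronic energy between the minima at the two ends of the path at B3LYP-D3(BJ)/def2-SVP in the gas phase.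

I take the same functional with the dispersion term left out. The calculation gives a 43.6 kcal/mol barrier in electronic energy above the minimum at the reactant end of the path at B3LYP/def2-SVP//B3LYP-D3(BJ)/def2-SVP in the gas phase. With it comes a reaction energy of 23.0 kcal/mol in electronic energy between the minima at the two ends of the path at B3LYP/def2-SVP//B3LYP-D3(BJ)/def2-SVP in the gas phase.

Now another functional and another basis set. The calculation gives a 42.6 kcal/mol barrier in electronic energy above the minimum at the reactant end of the path at M06-2X/def2-TZVP//B3LYP-D3(BJ)/def2-SVP in the gas phase. As for the shift, going from B3LYP-D3(BJ)/def2-SVP to M06-2X/def2-TZVP//B3LYP-D3(BJ)/def2-SVP, in electronic energy in the gas phase, moves the barrier, counted from the minimum at the reactant end of the path, by 0.1 kcal/mol, which counts as about the same. The step itself comes with a reaction energy of 18.4 kcal/mol in electronic energy between the minima at the two ends of the path at M06-2X/def2-TZVP//B3LYP-D3(BJ)/def2-SVP in the gas phase.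

One functional remains, in that same basis set. The calculation gives a 40.7 kcal/mol barrier in electronic energy above the minimum at the reactant end of the path at ωB97M-V/def2-TZVP//B3LYP-D3(BJ)/def2-SVP in the gas phase. The step comes with a reaction energy of 15.9 kcal/mol in electronic energy between the minima at the two ends of the path at ωB97M-V/def2-TZVP//B3LYP-D3(BJ)/def2-SVP in the gas phase. As for the shift, going from B3LYP-D3(BJ)/def2-SVP to ωB97M-V/def2-TZVP//B3LYP-D3(BJ)/def2-SVP, in electronic energy in the gas phase, lowers the barrier, counted from the minimum at the reactant end of the path, by 1.9 kcal/mol.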